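`COB(OC)[C:4]1=[CH:7][C@@:11]2(Cl)[C:1](=O)[O:2][C@@H:10]1[CH:6]=[CH:8]2`

Start with the two bridgehead carbons. C11 carries the chlorine and is bonded to the carbonyl carbon C1, while C10 carries a hydrogen and is bonded to the ring oxygen O2. Right next to C10 sits C4, which carries the dimethoxyboryl group. C4 and C7 share a ring double bond, and so do C6 and C8. The step runs as `COB(OC)[C:4]1=[CH:7][C@@:11]2(Cl)[C:1](=O)[O:2][C@@H:10]1[CH:6]=[CH:8]2>>O=[C:1]=[O:2].COB(OC)[c:4]1[cH:10][cH:6][cH:8][c:11](Cl)[cH:7]1`.

As drawn, from left to right, this step is a retro-Diels-Alder loss of carbon dioxide from the bicyclic adduct of a 2-pyrone and an alkyne.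

Bonds C11-C1 and C10-O2 both break. C1 and O2 leave as carbon dioxide, and the six ring carbons end up as a benzene ring that still carries the chlorine and the boron group.

The forecaster reasoned that a bicyclic frame giving a benzene ring and carbon dioxide should run strongly downhill. The forecaster assumed an allowed concerted path, and it expected moderate heating to be enough for this loss of carbon dioxide.

For the numbers that follow, unless something else is named, an energy here is an electronic energy at ωB97M-V/def2-TZVP on geometries from B3LYP-D3(BJ)/def2-SVP in the gas phase, and a barrier is counted from the reactant at its lowest located minimum. The calculation finds a 19.6 kcal/mol barrier in electronic energy above the reactant at its lowest located minimum at ωB97M-V/def2-TZVP//B3LYP-D3(BJ)/def2-SVP in the gas phase for this loss of carbon dioxide. The blind forecast of 26.0 kcal/mol for the barrier in electronic energy above the reactant at its lowest located minimum at ωB97M-V/def2-TZVP//B3LYP-D3(BJ)/def2-SVP in the gas phase came out 6.4 kcal/mol too high.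

That figure is only one way of quoting the same saddle point. The first correction leads to a 17.9 kcal/mol barrier in electronic energy with zero-point energy above the reactant at its lowest located minimum at ωB97M-V/def2-TZVP//B3LYP-D3(BJ)/def2-SVP in the gas phase. Next in line comes an 18.1 kcal/mol barrier in enthalpy above the reactant at its lowest located minimum at ωB97M-V/def2-TZVP//B3LYP-D3(BJ)/def2-SVP in the gas phase.

The next quantity is the height that governs how fast a step goes, with thermal motion counted in. The plainest version of it is an 18.1 kcal/mol barrier in free energy (harmonic, 1 atm) above the reactant at its lowest located minimum at ωB97M-V/def2-TZVP//B3LYP-D3(BJ)/def2-SVP in the gas phase. A second treatment of the soft vibrations gives a 17.9 kcal/mol barrier in free energy (low modes after Grimme, 1 atm) above the reactant at its lowest located minimum at ωB97M-V/def2-TZVP//B3LYP-D3(BJ)/def2-SVP in the gas phase. Switching the standard state gives an 18.1 kcal/mol barrier in free energy (harmonic, 1 M) above the reactant at its lowest located minimum at ωB97M-V/def2-TZVP//B3LYP-D3(BJ)/def2-SVP in the gas phase. The same switch on the second treatment gives a 17.9 kcal/mol barrier in free energy (low modes after Grimme, 1 M) above the reactant at its lowest located minimum at ωB97M-V/def2-TZVP//B3LYP-D3(BJ)/def2-SVP in the gas phase.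

Now the geometries stay put and the method changes. With the saddle point and the minima on both sides kept as optimised at B3LYP-D3(BJ)/def2-SVP, the barrier in electronic energy above the reactant at its lowest located minimum in the gas phase comes to 14.8 kcal/mol at B3LYP-D3(BJ)/def2-SVP, 20.2 kcal/mol at M06-2X/6-31G(d), 18.1 kcal/mol at PBE0-D3(BJ)/def2-SVP, 18.6 kcal/mol at ωB97X-D/def2-TZVP and 19.6 kcal/mol at ωB97M-V/def2-TZVP.

Each method can also be set against the one that built the geometries. Going from B3LYP-D3(BJ)/def2-SVP to M06-2X/6-31G(d)//B3LYP-D3(BJ)/def2-SVP, in electronic energy in the gas phase, raises the barrier, counted from the reactant at its lowest located minimum, by 5.4 kcal/mol. Next, going from B3LYP-D3(BJ)/def2-SVP to PBE0-D3(BJ)/def2-SVP//B3LYP-D3(BJ)/def2-SVP, in electronic energy in the gas phase, raises the barrier, counted from the reactant at its lowest located minimum, by 3.3 kcal/mol. The last of these comparisons is that going from B3LYP-D3(BJ)/def2-SVP to ωB97X-D/def2-TZVP//B3LYP-D3(BJ)/def2-SVP, in electronic energy in the gas phase, raises the barrier, counted from the reactant at its lowest located minimum, by 3.8 kcal/mol.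

Solvent comes at the end of the survey. Going from the gas phase to a conductor-like polarizable continuum model of acetonitrile at B3LYP-D3(BJ)/def2-SVP, in electronic energy, moves the barrier, counted from the reactant at its lowest located minimum, by 0.8 kcal/mol, which counts as about the same, and going from the gas phase to the SMD (solvation model based on density) continuum model of acetonitrile at B3LYP-D3(BJ)/def2-SVP, in electronic energy, moves the barrier, counted from the reactant at its lowest located minimum, by 0.7 kcal/mol, which counts as about the same. For the second solvent, going from the gas phase to a conductor-like polarizable continuum model of toluene at B3LYP-D3(BJ)/def2-SVP, in electronic energy, moves the barrier, counted from the reactant at its lowest located minimum, by 0.4 kcal/mol, which counts as about the same, and going from the gas phase to the SMD (solvation model based on density) continuum model of toluene at B3LYP-D3(BJ)/def2-SVP, in electronic energy, moves the barrier, counted from the reactant at its lowest located minimum, by 0.1 kcal/mol, which counts as about the same.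

That leaves the place where the step leads. The path closes with a reaction energy of -49.1 kcal/mol in electronic energy between the minima at the two ends of the path at ωB97M-V/def2-TZVP//B3LYP-D3(BJ)/def2-SVP in the gas phase. The same two ends show a reaction energy of -55.4 kcal/mol in electronic energy between the minima at the two ends of the path at B3LYP-D3(BJ)/def2-SVP in the gas phase. Full separation brings a reaction energy of -44.4 kcal/mol in electronic energy between the separate, relaxed molecules of the two sides at ωB97M-V/def2-TZVP//B3LYP-D3(BJ)/def2-SVP in the gas phase. The blind forecast of -52.0 kcal/mol for the reaction energy in electronic energy between the separate, relaxed molecules of the two sides at ωB97M-V/def2-TZVP//B3LYP-D3(BJ)/def2-SVP in the gas phase came out 7.6 kcal/mol too low.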